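`C=[CH:9][C:2](=O)C[CH:4]=[C:1](N)N`

Four carbons make up the ring in which everything happens at the saddle point: C1, C4, C2 and C9. The starting material is `C=[CH:9][C:2](=O)C[CH:4]=[C:1](N)N`. C9 is the inner carbon of a vinyl group and is bonded to the ketone carbon C2. One methylene group further along the chain stands C4, which is drawn with a double bond to C1, and C1 bears two amino groups.

The product is `C=[CH:9][C:1](N)(N)[C@H:4]1C[C:2]1=O`. To get there, the vinyl group has to leave the ketone carbon, so C2-C9 breaks. It ends up on the diamino carbon, where C1-C9 forms. The ketone carbon is tied to C4 in the same step, and C2-C4 forms. C2, C4 and the methylene group between them now make a three-membered ring that still carries the ketone oxygen. C1-C4 drops to a single bond.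

The saddle point and the minima on both sides of it were optimised at B3LYP-D3(BJ)/def2-SVP, and the other two levels are single points on those structures. How high is the climb to this saddle point? And what does the choice of level do to that number? A word on conventions before any energy: barriers are counted from the minimum at the reactant end of the path; unless something else is named they are given in electronic energy, in the gas phase, at B3LYP-D3(BJ)/def2-SVP.

The shifts come ahead of the barriers. With the dispersion-free variant in the same basis set, going from B3LYP-D3(BJ)/def2-SVP to B3LYP/def2-SVP//B3LYP-D3(BJ)/def2-SVP, in electronic energy in the gas phase, raises the barrier, counted from the minimum at the reactant end of the path, by 2.2 kcal/mol. For the other method with its own basis set, going from B3LYP-D3(BJ)/def2-SVP to ωB97M-V/def2-TZVP//B3LYP-D3(BJ)/def2-SVP, in electronic energy in the gas phase, raises the barrier, counted from the minimum at the reactant end of the path, by 1.6 kcal/mol.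

Now the barriers themselves, in that order of levels. The geometry's own level yields a barrier in electronic energy above the minimum at the reactant end of the path at B3LYP-D3(BJ)/def2-SVP in the gas phase that comes to 81.9 kcal/mol. Next stands a barrier in electronic energy above the minimum at the reactant end of the path at B3LYP/def2-SVP//B3LYP-D3(BJ)/def2-SVP in the gas phase that comes to 84.1 kcal/mol. The third entry is a barrier in electronic energy above the minimum at the reactant end of the path at ωB97M-V/def2-TZVP//B3LYP-D3(BJ)/def2-SVP in the gas phase that comes to 83.5 kcal/mol.

What does the product cost against the starting material? The geometry's own level has a 38.3 kcal/mol reaction energy in electronic energy between the minima at the two ends of the path at B3LYP-D3(BJ)/def2-SVP in the gas phase. Then there is a 39.6 kcal/mol reaction energy in electronic energy between the minima at the two ends of the path at B3LYP/def2-SVP//B3LYP-D3(BJ)/def2-SVP in the gas phase. The remaining single points leave a 33.9 kcal/mol reaction energy in electronic energy between the minima at the two ends of the path at ωB97M-V/def2-TZVP//B3LYP-D3(BJ)/def2-SVP in the gas phase.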